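Which bonds have to be made and broken in `C[c:2]1[n:8][n:4][cH:3][n:9][n:1]1.CS[C:7](C)=[CH2:6]>>CS[C@:7]1(C)[C@@H:3]2[N:4]=[N:8][C@@:2](C)([N:1]=[N:9]2)[CH2:6]1`? The step drawn here, read from left to right, is a Diels-Alder reaction of an azine with an alkene. Two bonds form, C2-C6 and C3-C7, and every other change is a change of bond order. What are the two molecules? You can read `C[c:2]1[n:8][n:4][cH:3][n:9][n:1]1` as the azine: a six-membered ring of two carbons and four nitrogens, running C2, N8, N4, C3, N9, N1. C2 bears a methyl group, C3 bears a hydrogen, and a pair of nitrogens lies between them on either side of the ring. In the alkene `[CH2:6]=[C:7](C)SC`, C6 is a methylene end with two hydrogens, while C7 bears a methyl group and a methylthio group, attached through sulfur. Which atom goes with which? As drawn, C2 bonds to the methylene end C6, and C3 bonds to C7, the carbon that bears the sulfur. Now look at the azine ring. C2-N1, C2-N8, N9-C3 and N4-C3 each drop to a single bond. N1-N9 rises to a double bond, and N8-N4 rises to a double bond. In the alkene, C6-C7 drops to a single bond. What do you have at the end? You have a bicycle with C2 and C3 as bridgeheads, linked by three two-atom bridges: N8-N4, N1-N9 and C6-C7. C2 now bears its methyl group, N1, N8 and C6, and C3 bears its hydrogen, N4, N9 and C7. On geometries from B3LYP-D3(BJ)/def2-SVP throughout: electronic energies in the gas phase, with barriers from the separated molecules. This step's barrier reads 10.3 kcal/mol at B3LYP-D3(BJ)/def2-SVP and 14.9 kcal/mol at B3LYP-D3(BJ)/def2-TZVP, a move by +4.6 kcal/mol. The class's own record, 221 steps computed alike: a median move of +4.3 kcal/mol, eight of ten from +3.6 kcal/mol to +5.5 kcal/mol: this step lies inside that span. What to allow for on a next step of this class computed alike: 1.2 kcal/mol around the barrier at B3LYP-D3(BJ)/def2-SVP with the class's median added, as in eight of ten or more of these steps. This step's own sum, 14.6 kcal/mol, misses its barrier at B3LYP-D3(BJ)/def2-TZVP by 0.3 kcal/mol: within the allowance.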